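Which groups sit at the reacting atoms in `COC(=O)C[CH-:8][S@@+:7](C)[C:1](C)(C)[CH3:9]>>COC(=O)C[CH2:8][S:7]C.C[C:1](C)=[CH2:9]`? On the left, S7 carries a formal positive charge and a tert-butyl group, bound through its quaternary carbon C1. The neighbouring C8 carries a formal negative charge and a chain that reaches the ester group over one methylene. C9 is one of the three methyl carbons on C1, and H9 is one of the hydrogens on C9.

The step drawn here, read from left to right, is an alpha',beta elimination of a free sulfonium ylide over five centres, the ylide carbon taking the beta hydrogen, giving an alkene and a sulfide.

What stands on each side? The left side is one molecule, the sulfonium ylide `COC(=O)C[CH-][S@@+](C)C(C)(C)C`. The right side holds two molecules: the sulfide `COC(=O)CCSC`, a methyl ester with a methyl sulfide at the end of its chain, and the alkene `C=C(C)C`, which is isobutene.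

Which bonds are new and which are gone? H9-C8 forms. H9-C9 breaks, and C1-S7 breaks. C9-C1 rises to a double bond.

What has become of the reacting atoms on the right? C8 now bears two hydrogens, and its formal negative charge is gone. S7 is a neutral sulfide sulfur, and the configuration drawn at S7 on the left has no counterpart there. C1 is the alkene carbon that bears the two remaining methyl groups, and C9 is the methylene end of the alkene.

The class is one in which one molecule becomes two; a single level serves throughout, B3LYP-D3(BJ)/def2-SVP in the gas phase, for geometries and harmonic frequencies too; a reaction energy here is the product side's energy less the reactant side's, taken between the separate, relaxed molecules of the two sides; 298.15 K, every species an ideal gas at 1 atm.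

This step's reaction energy: -29.9 kcal/mol in electronic energy, -42.9 kcal/mol in free energy; the correction is -13.0 kcal/mol.

One molecule ends as two, so vibration has turned into free motion: the entropy term alone comes to -12.3 kcal/mol; the rest of the correction, -0.7 kcal/mol, is zero-point energy and thermal enthalpy.

Taking every class together, over 8,144 computed steps in which one molecule becomes two, none larger than 24 non-hydrogen atoms, the correction has a median of -15.1 kcal/mol, and four in five lie between -17.1 kcal/mol and -13.3 kcal/mol; so a step of no known class is estimated by its electronic reaction energy less 15.1 kcal/mol, with 2.0 kcal/mol as the margin. The margin is too narrow for some kinds of splitting, though, which take off about 18 kcal/mol.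

In this class by itself 50 steps are counted: a median correction of -12.9 kcal/mol, with four in five from -13.6 kcal/mol to -11.8 kcal/mol; the step told here stands inside that range.

The reaction energy in free energy of a further step of this class is estimated by its electronic reaction energy less 12.9 kcal/mol, the margin being 1.1 kcal/mol, that range's farthest reach from its median; a margin here is on the correction alone, not on the reaction energy's own accuracy.

For this step the coarser estimate is -45.0 kcal/mol, the computed value -42.9 kcal/mol: 2.1 kcal/mol away, outside the coarser rule's margin of 2.0 kcal/mol.

By the class's rule the estimate is -29.9 kcal/mol less 12.9 kcal/mol, or -42.8 kcal/mol: a gap of 0.1 kcal/mol to the computed -42.9 kcal/mol, inside that rule's margin of 1.1 kcal/mol; here the class's rule comes nearer.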